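`COC[C@H:4](C)[C:3](=O)[N:9]=[N+:1]=[N-:7]>>COC[C@H:4](C)[N:9]=[C:3]=O.[N:1]#[N:7]`

`COC(=O)O[C@@H:4](C)[C:3](=O)[N:9]=[N+:1]=[N-:7]>>COC(=O)O[C@@H:4](C)[N:9]=[C:3]=O.[N:1]#[N:7]`

Read from left to right, both reactions drawn here are of one class: each is a Curtius rearrangement.

Only one thing differs between the two drawings: the group on C4, methoxymethyl in the methoxymethyl member and methoxycarbonyloxy in the methoxycarbonyloxy member. The methoxymethyl member ties its group to C4 through a methylene carbon. The methoxycarbonyloxy member ties its group to C4 through an oxygen, and that oxygen bears a carbonyl with a methoxy end. Everything else is shared. Each reactant is an acyl azide: C4 also bears a hydrogen and a methyl group and is bonded to the carbonyl carbon C3, and C3 is bonded to the azide chain N9, N1, N7. Both reactions make the same drawn changes: C4-N9 forms, C4-C3 breaks and N9-N1 breaks. C3-N9 rises to a double bond. N1-N7 is drawn double on the left and triple on the right. Note for later: the changed group sits directly on C4, and C4 is itself a reacting atom. The products in each case are an isocyanate, with N9 double-bonded to C3 and C3 double-bonded to its oxygen, and dinitrogen, made of N1 and N7.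

Both media use one set of geometries, optimised in the gas phase; electronic energy and the level B3LYP-D3(BJ)/def2-SVP apply to every barrier here; which barrier is the lower is said only for gaps over 1.0 kcal/mol; a barrier means, for both members, the height above the reactant at its lowest located minimum.

The barriers in the gas phase are 35.7 kcal/mol for the methoxymethyl member and 37.5 kcal/mol for the methoxycarbonyloxy member; the gap is 1.8 kcal/mol, and the lower barrier is the methoxymethyl member's.

In a conductor-like polarizable continuum model of toluene one finds a barrier of 34.9 kcal/mol for the methoxymethyl member and of 36.9 kcal/mol for the methoxycarbonyloxy member: the two lie 2.0 kcal/mol apart, and the methoxymethyl member has the lower barrier.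

The change from the gas phase to the conductor-like model of toluene moves the methoxymethyl member's barrier by -0.8 kcal/mol and the methoxycarbonyloxy member's by -0.6 kcal/mol; the gap, the methoxycarbonyloxy member's barrier less the methoxymethyl member's, goes from +1.8 kcal/mol to +2.0 kcal/mol: a move of 0.2 kcal/mol.

Among 238 counted pairs that 183 reactions of the class form, barriers move by 0.8 kcal/mol in the median, gaps by 0.1 kcal/mol, each taken without its sign; in eight of ten pairs the gap moves by 0.3 kcal/mol at most; where the gap is called in the gas phase, in 100 pairs, the order holds in the conductor-like model of toluene in 91, turns in none and is too close to call in 9; this pair is among those counted.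

When a further pair of the class is taken up, the gap in the gas phase carries over to the conductor-like model of toluene as it is, within 0.3 kcal/mol in eight cases of ten; against a gap's 0.1 kcal/mol, a barrier's own median move is 0.8 kcal/mol: twice as much or more; what is counted is what the change of medium does to a pair's gap, not the error of the continuum model.

For this pair the gap's move is 0.2 kcal/mol: within the 0.3 kcal/mol that covers eight cases of ten; the methoxymethyl member has the lower barrier in the gas phase and in the conductor-like model of toluene alike: the order holds.

How often such an estimate holds was counted on some computed cases of the class; for further cases it may hold less often.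

The gas-phase barriers are better taken from ωB97M-V/def2-TZVP, which on the same geometries gives 27.9 kcal/mol for the methoxymethyl member and 30.0 kcal/mol for the methoxycarbonyloxy member.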